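Seeing `[H]/N=C(C)/[C:9](C)=[N:1]/[H].C[CH2:5][OH:7]>>[H]/N=C(\C)[C:9](C)([NH:1][CH2:5]C)[OH:7]`, the forecaster thought of an addition of the alcohol across a carbon-nitrogen double bond of the diimine, with a twist. Let us read the drawing slowly, here at the board, and name the players: partner A is `C[CH2:5][OH:7]`, which bears C5 and O7, and partner B is `[H]/N=C(C)/[C:9](C)=[N:1]/[H]`, which bears N1 and C9. In the drawn product C5 is bonded to N1 and O7 to C9, so C5-N1 and O7-C9 form while C5-O7 breaks and C9-N1 drops to a single bond. The hydrogen on O7 stays there in the product, and C5 with its methyl group is what moves from one heteroatom to the other.

Now let us follow the forecaster's reasoning from that drawing. The forecaster pictured one transition state with C9, N1, C5 and O7 in a ring of four atoms. The forecaster reasoned that an alkyl carbon caught between two heteroatoms in so small a ring could not take the linear arrangement it would prefer. The oxygen should also have to build its bond to C9 from a poor angle. Nothing in the surroundings should help either, with no acid or base or solvent to relay charge. The forecaster judged the methyl groups weak donors and the second imine no help to a migrating alkyl. Out of these difficulties the forecaster reasoned its way to a figure for the barrier.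

The geometry came next in that reasoning. The forecaster pictured C5 roughly midway between O7 and N1. It expected both partial bonds to be stretched by a similar amount beyond normal single bonds, and it reasoned its C5-N1 distance from that stretch. Oxygen attack on such a carbon was thought to lag behind the rest of the reorganization, so the forecaster expected O7-C9 to stay long at the transition state. With all the bonds at comparable partial extents and a reaction neither strongly downhill nor uphill, the transition state should lie centrally between reactant and product.

Now we turn to the calculation, and we begin at the saddle point with the contact between C5 and N1. The optimised structure has C5-N1 at 2.35 Å at the transition state, on the way to C5-N1 at 1.47 Å at the product end of the path. The blind forecast of 2.05 Å for C5-N1 at the transition state was 0.30 Å too short.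

We move across the ring to the bond between O7 and C9. Here the computed structure has O7-C9 at 1.51 Å, and the path ends with O7-C9 at 1.41 Å at the product end of the path. The blind forecast of 1.95 Å for O7-C9 at the transition state was 0.44 Å too long.

The third distance on the board belongs to the bond that is being broken. The path starts with C5-O7 at 1.41 Å at the reactant end of the path and comes to C5-O7 at 1.99 Å at the transition state.

Next we need energies, so we agree on terms: the level is ωB97M-V/def2-TZVP//B3LYP-D3(BJ)/def2-SVP in the gas phase and the energies are given in electronic energy, unless something else is named; a barrier is counted from the separated molecules. How is the climb shared out between the two partners? The 56.0 kcal/mol of electronic energy to distort partner A, the 35.7 kcal/mol of electronic energy to distort partner B and the electronic interaction energy of -26.2 kcal/mol between them add up to the barrier of 65.5 kcal/mol in electronic energy above the separated molecules at B3LYP-D3(BJ)/def2-SVP in the gas phase. Looking at each partner alone, the electronic distortion energy of partner B at B3LYP-D3(BJ)/def2-SVP in the gas phase, 35.7 kcal/mol, is smaller than that of partner A, 56.0 kcal/mol.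

Now the height itself. Keeping the structures of the saddle point and of the minima on both sides as B3LYP-D3(BJ)/def2-SVP gave them, the barrier in electronic energy above the separated molecules in the gas phase is 65.5 kcal/mol at B3LYP-D3(BJ)/def2-SVP, 74.9 kcal/mol at M06-2X/def2-TZVP and 71.0 kcal/mol at ωB97M-V/def2-TZVP. The blind forecast of 55.0 kcal/mol for the barrier in electronic energy above the separated molecules at ωB97M-V/def2-TZVP//B3LYP-D3(BJ)/def2-SVP in the gas phase was 16.0 kcal/mol too low.

Which way does charge move between the two partners at the saddle point? We fix our terms once more: bond orders are Wiberg bond orders in the IAO basis and charges are IAO charges, at B3LYP-D3(BJ)/def2-SVP. In the calculation, partner A has given up 0.16 e of charge at the transition state, and partner B has taken up 0.16 e of charge at the transition state. We can follow this on single atoms. N1 shows -0.42 e on N1 at the reactant end of the path and then -0.66 e on N1 at the transition state. C9 shows 0.17 e on C9 at the reactant end of the path and then 0.29 e on C9 at the transition state. The frontier orbitals go on the board beside these charges: the gap from the HOMO of partner B to the LUMO of partner A at B3LYP-D3(BJ)/def2-SVP, 8.3 eV, is larger than the gap from the HOMO of partner A to the LUMO of partner B at B3LYP-D3(BJ)/def2-SVP, 5.9 eV.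

That leaves the look of the saddle point, so we write down the bonds themselves. We read a C5-N1 bond order of 0.40 at the transition state and an O7-C9 bond order of 0.78. Beside them on the board go a C5-O7 bond order of 0.41 and a C9-N1 bond order of 1.19.

Let us set each of these against its own end of the path. C5-N1 has covered 40% of the way to its product bond order, and O7-C9 has covered 80% of the way to its product bond order. C5-O7 has covered 59% of the way to its product bond order. These extents lie further apart than the comparable ones the forecaster expected, with O7-C9 leading rather than lagging. The three forming and breaking bonds have made 60% of their change in bond order on average. The blind forecast that the transition state would be central holds: the saddle point is central.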